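Bonds to make and break, by label, in `CC(C)=[CH:4][C:9](=[O:2])[NH:1]O>>[O+:2]#[C-:9].CC(C)=[CH:4][NH:1]O`: N1-C4, C9-C4 and N1-C9, plus the bond order of C9-O2. This step is classed by the bonds that change in it: a carbon-nitrogen bond forms, a carbon-carbon bond breaks, a carbon-nitrogen bond breaks and a carbon-oxygen double bond becomes a triple bond; the other members are steps that start from one molecule, taken from a public data set and computed anew, that share this pattern. In the steps of one class the same bonds change and the same ones share an atom; the members have at most 10 non-hydrogen atoms.

Start with the reactant, one open-chain molecule, a hydroxamic acid. C9 is its carbonyl carbon, double-bonded to O2 and single-bonded to both N1 and C4. Besides C9, N1 carries one hydrogen and a hydroxyl group. C4 carries one hydrogen and is double-bonded to a further carbon bearing two methyl groups. C9-C4 breaks and N1-C9 breaks, which takes C9 and O2 out of the molecule as a pair. N1-C4 forms in the same step, joining the two atoms that both held C9. At the saddle point N1, C4 and C9 form a three-membered ring, and O2 lies outside it. One product is carbon monoxide: C9 and O2 alone, joined by a triple bond, with a formal negative charge on C9 and a formal positive charge on O2. The other product is an open-chain molecule with N1 bonded directly to the alkene carbon C4, which bears N1 in place of C9.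

The two barriers told here count from the minimum at the reactant end of the path; in this class one molecule passes through the saddle point; all at B3LYP-D3(BJ)/def2-SVP in the gas phase, the geometries and harmonic frequencies too. The zero-point energy is the vibrational energy left at absolute zero; the saddle point's share less the starting point's is added to the electronic barrier. This step has an electronic barrier of 91.8 kcal/mol; with zero-point energy it stands at 89.5 kcal/mol: a correction of -2.3 kcal/mol. 61 of this class's steps give a median correction of -3.0 kcal/mol; their middle four fifths span -3.6 kcal/mol to -2.3 kcal/mol; the step told here lies at the upper end of that range. Taking 3.0 kcal/mol off the electronic barrier of each of these steps gave the one with zero-point energy to within 0.7 kcal/mol in at least four cases in five: the margin to keep. Checked on this step itself: 88.8 kcal/mol from the rule, 89.5 kcal/mol from the calculation, a distance of 0.7 kcal/mol, inside the margin.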